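How high is the barrier in this one step?

The step as drawn: `c1(ccccc1)-n1nc(-c2cnn(C)c2)c(C)c1NC(=O)N(C[CH:8]=[CH2:6])c1c(CCCOC)cc(Cl)c(Cl)[c:3]1>>c1ccc(-n2c(NC(=O)N3c4c(CCCOC)cc(c([c:3]4[C@H:8](C3)[CH2:6])Cl)Cl)c(c(-c3cnn(C)c3)n2)C)cc1`

What sits around the reacting atoms? C3 is a ring carbon with an open valence and no hydrogen. One neighbour carries a chlorine and the other carries the nitrogen. That nitrogen bears the allyl group and the carbonyl group of a urea. In the allyl group, C8 is the inner alkene carbon and C6 is the methylene end.

Which bonds change? In the reactant, C3 and C8 are unbonded. C8-C3 forms, and a new ring closes through the nitrogen and the allyl methylene. C6-C8 falls to a single bond, and in the product the open valence stands on C6.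

In kind, the step is a closure of a five-membered ring by an aryl radical onto an allyl group.

How far apart are C3 and C8 at the saddle, and how close do they come in the product? The optimised structures have a C8-C3 distance of 2.27 Å at the saddle and C8-C3 at 1.52 Å at the path's product end.

What does the alkene bond look like in the same pictures? The calculation finds C6-C8 of length 1.32 Å in the path's first minimum, C6-C8 at 1.35 Å at the saddle point and C6-C8 at 1.48 Å at the product end of the path.

Now the energies: values are gas-phase free energy (Grimme's treatment of low modes, at 298 K and 1 atm), counted from the path's first minimum. Behind both energies and geometries stands OrbMol v2, a neural network potential.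

So how high is it? The computation returns a barrier of 5.1 kcal/mol. The path started from one initial conformer.

And where does the step finish? It comes with a -28.8 kcal/mol reaction energy, from the first minimum to the last. The potential was built to copy ωB97M-V/def2-TZVPD.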